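Question: which bonds change in the step `Fc1c(F)c(F)c([C:2](=[O:8])[N-:9][N+:3]#[C:7]c2ccccc2)c(F)c1F>>Fc1c(F)c(F)c(-[c:2]2[o:8][c:7](-c3ccccc3)[n:3][n:9]2)c(F)c1F`, and how high is its barrier?

The carbonyl carbon C2 carries the pentafluorophenyl ring and is doubly bonded to O8. Its remaining neighbour is N9, which bears a formal minus charge. N9 is joined to N3, which bears a formal plus charge and is triply bonded to C7, and C7 carries the plain phenyl ring. The reactant is therefore an open chain of five atoms, from the carbonyl oxygen through the carbonyl carbon and two nitrogens to the carbon of the triple bond. Joining the two ends of that chain closes a five-membered ring with one oxygen and two nitrogens. No atom enters or leaves, and no hydrogen moves, so the product is an isomer of the reactant. Both aryl rings stay on their carbons, and the nitrogen-nitrogen link stays in place.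

One bond forms and none breaks: C7-O8 is the new bond. The rest is a change of bond order around the chain. With the product ring written in alternating single and double bonds, C2-O8 drops to a single bond, N9-C2 rises to a double bond and C7-N3 drops to a double bond. The drawn structures balance by three electron pairs. The lone pair on N9 goes into N9-C2, which clears the formal minus charge. The pi pair of C2-O8 goes to the oxygen, and a pair from O8 goes into C7-O8. One pi pair of C7-N3 goes onto N3 as a lone pair, which clears the formal plus charge. The product is neutral at every atom as drawn.

Each number in a solvent rests on single points at the gas-phase geometries, in electronic energy at B3LYP-D3(BJ)/def2-SVP, and is set against the gas phase; the barrier is counted from the minimum at the reactant end of the path; up to 0.5 kcal/mol counts as about the same.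

The saddle point in question lies on the path that joins the open chain to the ring.

The calculation finds a barrier of 7.1 kcal/mol in the gas phase.

In acetonitrile the conductor-like model raises the barrier by 1.6 kcal/mol and SMD raises it by 1.8 kcal/mol.

In toluene the conductor-like model raises the barrier by 0.9 kcal/mol and SMD raises it by 1.6 kcal/mol.

Acetonitrile leaves the barrier 0.7 kcal/mol above where toluene leaves it, both in the conductor-like model.

The charges are IAO charges.

The labelled atoms are, as drawn, the carbonyl carbon C2, its oxygen O8, the nitrogens N9 and N3, and the phenyl-bearing carbon C7; at them C7-O8 forms, C2-O8 drops to a single bond, N9-C2 rises to a double bond and C7-N3 drops to a double bond.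

The labelled atoms bear about as much charge, whatever its sign, at the transition state as at the reactant end of the path.

Of every 100 steps computed alike whose labelled atoms bear about as much charge, signs aside, at the transition state, acetonitrile in the conductor-like model lowers the barrier in 46, leaves it about the same in 36 and raises it in 18: this step is one of the 18 with the higher barrier; in SMD acetonitrile raises this step's barrier.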